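Notes to self on this one: `O=[c:8]1[o:3][n:4][c:6](-[c:1]2ccccc2OC(F)(F)F)[o:2]1>>O=[C:8]=[O:3].FC(F)(F)Oc1cccc[c:1]1[N:4]=[C:6]=[O:2]`. Left side first. The heterocycle is a five-membered ring. C8 carries a carbonyl oxygen and sits between O3 and O2. C6 sits between O2 and N4 and carries the aryl ring through C1. On that aryl ring a trifluoromethoxy group stands next to C1.

Now compare the two sides. C1-N4 forms, C1-C6 breaks, N4-O3 breaks and C8-O2 breaks. C6-O2 rises to a double bond, and O3-C8 rises to a double bond. C8 leaves with O3 and its carbonyl oxygen as carbon dioxide, while C6 stays with O2 and N4 in the isocyanate.

The step drawn here, read from left to right, is a loss of carbon dioxide from a dioxazolone to an isocyanate (the Lossen type).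

From the structures one would expect two separate events here. The forecaster reasoned that N4-O3 would be the weakest link in the ring and that the ring collapse would come ahead of a shift of C1 from C6 to N4. The path should then run in two stages through a single barrier. The transition state should be early, since the forecaster expected the loss of carbon dioxide and the swing of the aryl ring onto N4 to come on the descending side. The forecaster pictured C1 bridging C6 and N4 in a three-centre arrangement. It expected C1-N4 to change before C1-C6. The forecaster thought that nitrogen-oxygen cleavage would cost real energy and that the release of carbon dioxide would keep the barrier in check.

Now the calculation. Barriers are counted from the minimum at the reactant end of the path; unless something else is named they are given in electronic energy, in the gas phase, at B3LYP-D3(BJ)/def2-SVP. Bond orders are Wiberg bond orders in the IAO basis.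

Where does the transition state lie? The transition state comes at 35% of the stretch of the path in which the bonds change. The bonds to watch there are N4-O3, C8-O2, C1-N4 and C1-C6: 35% into the stretch of the path in which the bonds change, the electronic energy at B3LYP-D3(BJ)/def2-SVP in the gas phase stands at 40.1 kcal/mol above the minimum at the reactant end of the path; C1-N4 is 2.13 Å long (bond order 0.18), C1-C6 is 1.53 Å long (0.85), N4-O3 is 1.92 Å long (0.36), C8-O2 is 2.10 Å long (0.21).

The calculation gives a barrier of 40.1 kcal/mol in electronic energy above the minimum at the reactant end of the path at B3LYP-D3(BJ)/def2-SVP in the gas phase. Beside it stands a barrier of 42.7 kcal/mol in electronic energy above the minimum at the reactant end of the path at ωB97M-V/def2-TZVP//B3LYP-D3(BJ)/def2-SVP in the gas phase. The blind forecast of 30.0 kcal/mol for the barrier in electronic energy above the minimum at the reactant end of the path at B3LYP-D3(BJ)/def2-SVP in the gas phase lies 10.1 kcal/mol under the calculated value. As for the place of the saddle point, the blind forecast that the transition state would be early does not hold: judged by how far the bond changes have come, the transition state is central.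

Do the bonds change together or one after the other? Along the path N4-O3 changes before C1-C6, and along the path C1-N4 lags behind C8-O2. For the two bonds at C1, C1-N4 is half changed at 58% of the stretch of the path in which the bonds change, and C1-C6 is half changed at 61% of that stretch. On the shift of C1: the blind forecast that C1-N4 would change before C1-C6 along the path stays open: the calculation does not settle it. The forecast that the path would run in two stages does not hold: the path has a single stage.

Now C1-N4 and C1-C6 once more: 75% into the stretch of the path in which the bonds change, the electronic energy at B3LYP-D3(BJ)/def2-SVP in the gas phase stands at 1.7 kcal/mol above the minimum at the reactant end of the path; C1-N4 is 1.55 Å long (bond order 0.80), C1-C6 is 1.78 Å long (0.28), N4-O3 is 2.53 Å long (0.00), C8-O2 is 2.48 Å long (0.02).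

At 75% of that stretch the path is not yet at its end: the energy there lies 52.1 kcal/mol above the minimum at the product end of the path. The step has a -50.4 kcal/mol reaction energy in electronic energy between the minima at the two ends of the path at B3LYP-D3(BJ)/def2-SVP in the gas phase.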